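The bonds to be made and broken can be read from the drawing `Brc1ccc([CH2:3][C:6][Cl:4])cc1>>Brc1ccc(/[CH:3]=[CH:6]\[Cl:4])cc1`: H3-C6 forms and H3-C3 breaks. As drawn, from left to right, this step is a 1,2-shift of hydrogen in a singlet carbene. In the reactant, C6 carries Cl4 and is joined to C3, and it has no other bond. C3 carries H3, a second hydrogen and the aromatic ring, whose bromine stands para to the side chain. In the product, C3-C6 rises to a double bond, and C6 carries Cl4 and the former H3.

Where does H3 stand between C3 and C6 at the transition state? The path starts from an H3-C3 distance of 1.11 Å at the reactant end of the path. The optimised saddle point has lengths of 1.40 Å for H3-C6 and 1.26 Å for H3-C3 at the transition state, and the path ends with an H3-C6 distance of 1.09 Å at the product end of the path. How far has each bond changed at the saddle point? For this measure, the charges are IAO charges and the bond orders are of Wiberg's kind, in the IAO basis, at B3LYP-D3(BJ)/def2-SVP. The transition state has an H3-C6 bond order of 0.37 at the transition state and an H3-C3 bond order of 0.53. H3-C6 stands at 37% of its change in bond order, and H3-C3 stands at 40% of its change in bond order. The two forming and breaking bonds have made 39% of their change in bond order on average, and this is an early transition state. What of the two remaining bonds at C6? The same structure has a C3-C6 bond order of 1.39 at the transition state and a Cl4-C6 bond order of 1.11. Does the path pass through any intermediate? Along the path the bonds change in one stage.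

Which way does charge shift among the three atoms as the hydrogen travels? The migrating hydrogen has a charge of 0.18 e on H3 at the reactant end of the path and a charge of 0.25 e on H3 at the transition state. The carbon it leaves has a charge of -0.27 e on C3 at the reactant end of the path and a charge of -0.16 e on C3 at the transition state. The carbon it reaches has a charge of -0.16 e on C6 at the reactant end of the path and a charge of -0.26 e on C6 at the transition state.

How high is the climb to this structure, and where does the step end? What follows is electronic energy at ωB97M-V/def2-TZVP on geometries from B3LYP-D3(BJ)/def2-SVP in the gas phase wherever nothing else is named, with each barrier counted from the reactant at its lowest located minimum. The calculation gives a barrier in electronic energy above the reactant at its lowest located minimum at ωB97M-V/def2-TZVP//B3LYP-D3(BJ)/def2-SVP in the gas phase that comes to 10.3 kcal/mol. The step ends with a -59.2 kcal/mol reaction energy in electronic energy between the separate, relaxed molecules of the two sides at ωB97M-V/def2-TZVP//B3LYP-D3(BJ)/def2-SVP in the gas phase.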